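Bonds to make and break in `C=[C-:3]/[N+:6](=[N:1]/C)[CH3:9]>>C=[C:3](/[N:6]=[N:1]/C)[CH3:9]`: C9-C3 and C9-N6. A carbon-carbon bond forms and a carbon-nitrogen bond breaks: this step and the other members of its class, steps that start from one molecule, taken from a public data set and computed anew, share this pattern of bonds. In the steps of one class the same bonds change and the same ones share an atom; the members have at most 10 non-hydrogen atoms.

Start with the reactant: an open chain of a methylene end, then C3, N6, N1 and a methyl group on N1, with one further methyl group, C9, on N6. That is six non-hydrogen atoms. It is neutral overall and carries two formal charges on neighbouring atoms, minus on C3 and plus on N6. C3 bears no hydrogen; it has a double bond to the methylene end and a single bond to N6. N6 has three neighbours as drawn: C3, the methyl carbon C9, and N1, to which it is double-bonded. C3 and C9 are linked only through N6 in the reactant, with that one atom between them. The step hands the methyl group from N6 to its neighbour C3. New in the product: C9 is a methyl group on C3, which now has three neighbours, the methylene end, C9 and N6, and bears no formal charge. N6 has two neighbours, C3 and N1, and bears no formal charge either. The new molecule is an azo compound.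

Geometries from B3LYP-D3(BJ)/def2-SVP; on them electronic energies in the gas phase, barriers from the minimum at the reactant end of the path. +0.3 kcal/mol: by so much this step's barrier moves from B3LYP/def2-SVP, 38.1 kcal/mol, to B3LYP-D3(BJ)/def2-SVP, 38.4 kcal/mol. Its class, 155 steps computed alike, has a median of +0.3 kcal/mol for that change, with eight of ten from -0.3 kcal/mol to +0.8 kcal/mol: this step lies inside that span. The class's median move is small, +0.3 kcal/mol, so it is the allowance that counts; for a next step computed alike expect the barrier at B3LYP-D3(BJ)/def2-SVP within 0.6 kcal/mol of its barrier at B3LYP/def2-SVP plus the class's median: the sum lay that near in eight of ten or more of the steps counted. If nothing is added, this step's barrier at B3LYP/def2-SVP is 0.3 kcal/mol off the one at B3LYP-D3(BJ)/def2-SVP; the class's median added gives a sum of 38.4 kcal/mol, 0.0 kcal/mol away: within the allowance. This step is itself among the 155 steps counted.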